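Start with the groups in `CC(C)/[CH:6]=[S+:9]/[O-:1].CCO[C:5](C)=[CH2:8]>>CCO[C@@:5]1(C)[C@H:6](C(C)C)[S:9][O:1][CH2:8]1`. C6 carries an isopropyl group and one hydrogen, and it is double-bonded to S9, which carries O1 with its negative charge. On the other partner, C5 carries an ethoxy group and a methyl group, while C8 is a bare methylene end.

As drawn, from left to right, this step is a 1,3-dipolar cycloaddition of a sulfine (a thiocarbonyl oxide) to an alkene.

C6-C5 forms and O1-C8 forms, so a five-membered ring of C5, C6, S9, O1 and C8 closes. C6-S9 drops to a single bond, and so does C5-C8.

How hard should that be? The forecaster reasoned that the ethoxy group would push electron density onto C8. It expected C5 to bear positive character. The forecaster thought that the sulfine would be electrophilic at C6 and negative at O1. It judged that pairing C6 with C5 and O1 with C8 would be a poor match of charges. It expected that mismatch to push the barrier up. The forecaster assumed that the new quaternary carbon at C5 and the isopropyl group on C6 would add to the cost.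

The forecaster reasoned that swapping two pi bonds for two new single bonds and closing the ring should release energy. It expected the weak sulfur-oxygen single bond and the new quaternary center to give some of that back. It expected a step clearly downhill yet less so than one forming an all-carbon ring.

Now for numbers: what follows is electronic energy at ωB97M-V/def2-TZVP on geometries from B3LYP-D3(BJ)/def2-SVP in the gas phase wherever nothing else is named, with each barrier counted from the separated molecules. The calculation puts the climb at a 29.5 kcal/mol barrier in electronic energy above the separated molecules at ωB97M-V/def2-TZVP//B3LYP-D3(BJ)/def2-SVP in the gas phase.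

The blind forecast of 17.0 kcal/mol for the barrier in electronic energy above the separated molecules at ωB97M-V/def2-TZVP//B3LYP-D3(BJ)/def2-SVP in the gas phase lies 12.5 kcal/mol under the calculated value.

Zero-point energy is the vibrational energy that a molecule keeps even at absolute zero. With that term included, the saddle point shows a 30.8 kcal/mol barrier in electronic energy with zero-point energy above the separated molecules at ωB97M-V/def2-TZVP//B3LYP-D3(BJ)/def2-SVP in the gas phase. Enthalpy brings a 30.1 kcal/mol barrier in enthalpy above the separated molecules at ωB97M-V/def2-TZVP//B3LYP-D3(BJ)/def2-SVP in the gas phase. The next kind of energy gives a 44.2 kcal/mol barrier in free energy (harmonic, 1 atm) above the separated molecules at ωB97M-V/def2-TZVP//B3LYP-D3(BJ)/def2-SVP in the gas phase. With the low modes treated after Grimme, the figure is a 45.0 kcal/mol barrier in free energy (low modes after Grimme, 1 atm) above the separated molecules at ωB97M-V/def2-TZVP//B3LYP-D3(BJ)/def2-SVP in the gas phase. A change of standard state brings a 42.3 kcal/mol barrier in free energy (harmonic, 1 M) above the separated molecules at ωB97M-V/def2-TZVP//B3LYP-D3(BJ)/def2-SVP in the gas phase, and with the Grimme treatment a 43.1 kcal/mol barrier in free energy (low modes after Grimme, 1 M) above the separated molecules at ωB97M-V/def2-TZVP//B3LYP-D3(BJ)/def2-SVP in the gas phase.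

So far every count began at the separated molecules. The two partners can also meet as a complex, and that minimum at the reactant end is a starting point of its own. From there the saddle point stands at a 34.8 kcal/mol barrier in electronic energy above the complex of the two partners at ωB97M-V/def2-TZVP//B3LYP-D3(BJ)/def2-SVP in the gas phase. The Grimme treatment from that same start gives a 36.8 kcal/mol barrier in free energy (low modes after Grimme, 1 atm) above the complex of the two partners at ωB97M-V/def2-TZVP//B3LYP-D3(BJ)/def2-SVP in the gas phase.

Counted from the complex of the two partners the barrier in electronic energy at B3LYP-D3(BJ)/def2-SVP in the gas phase is 9.2 kcal/mol higher than counted from the separated molecules. One caution: in a basis of this size each partner borrows the other's basis functions once the two are close, which lowers the complex and the transition state by a few kcal/mol against the separated molecules (basis-set superposition).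

That leaves the ring at the far end of the step. The path ends with a reaction energy of -20.4 kcal/mol in electronic energy between the minima at the two ends of the path at ωB97M-V/def2-TZVP//B3LYP-D3(BJ)/def2-SVP in the gas phase. The step shows a reaction energy of -26.0 kcal/mol in electronic energy between the minima at the two ends of the path at B3LYP-D3(BJ)/def2-SVP in the gas phase. The two sides have a reaction energy of -25.8 kcal/mol in electronic energy between the separate, relaxed molecules of the two sides at ωB97M-V/def2-TZVP//B3LYP-D3(BJ)/def2-SVP in the gas phase.

The blind forecast of -24.0 kcal/mol for the reaction energy in electronic energy between the separate, relaxed molecules of the two sides at ωB97M-V/def2-TZVP//B3LYP-D3(BJ)/def2-SVP in the gas phase lies 1.8 kcal/mol over the calculated value and counts as a hit.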